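`[CH3:5][OH:6].FC(F)[C:9](c1ccccn1)=[O:2]>>[CH2:5]=[O:6].FC(F)[C@@H:9](c1ccccn1)[OH:2]`

`[CH3:5][OH:6].CC(=O)OC[C:9](C(F)F)=[O:2]>>[CH2:5]=[O:6].CC(=O)OC[C@@H:9](C(F)F)[OH:2]`

Each of the two reactions drawn here, read from left to right, is an uncatalysed transfer of two hydrogens from an alcohol to a carbonyl group.

Constant across the 2-pyridyl member and the acetoxymethyl member: the alcohol is methanol, with H5 on C5 and H6 on O6. The other partner is a ketone in both, with C9 double-bonded to O2 and carrying a difluoromethyl group. The bond changes are identical as well, so I only need to write them down once. H5 moves from carbon to carbon: H5-C5 breaks and H5-C9 forms. H6 moves from oxygen to oxygen: O6-H6 breaks and H6-O2 forms. That makes two bonds formed and two broken. Meanwhile, C5-O6 rises to a double bond and C9-O2 drops to a single bond.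

The one thing that varies is the remaining group on C9, so the change sits directly on a reacting atom. In the 2-pyridyl member, C9 is attached to a pyridine ring at the ring carbon next to nitrogen. In the acetoxymethyl member, C9 carries a methylene carbon bonded to the oxygen of an acetate ester. Products: formaldehyde from C5 and O6 both times, plus a secondary alcohol with the former H5 on C9 and the former H6 on O2, drawn with a defined configuration at C9.

The numbers compared are barriers at B3LYP-D3(BJ)/def2-SVP in the gas phase; the geometries come from B3LYP-D3(BJ)/def2-SVP for both kinds of energy, the harmonic frequencies from the same level; a gap is called only where it is larger than 1.0 kcal/mol; for either member a barrier is the height above the separated molecules; the free energies are for 298.15 K, each molecule taken as an ideal gas at 1 atm; two freely moving molecules have become one body at the saddle point, which trades translation and rotation for vibration, and the free energy counts this trade where the electronic energy does not.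

In electronic energy the calculation gives 21.1 kcal/mol for the 2-pyridyl member and 17.3 kcal/mol for the acetoxymethyl member: the two lie 3.8 kcal/mol apart, and the acetoxymethyl member has the lower barrier.

In free energy the barrier is 29.6 kcal/mol for the 2-pyridyl member and 27.9 kcal/mol for the acetoxymethyl member; between the two lies a gap of 1.7 kcal/mol, the acetoxymethyl member being the lower.

With the change of the kind of energy the 2-pyridyl member's barrier moves by +8.5 kcal/mol and the acetoxymethyl member's by +10.6 kcal/mol; the gap between the two, counted as the acetoxymethyl member's barrier less the 2-pyridyl member's, changes from -3.8 kcal/mol to -1.7 kcal/mol, by 2.1 kcal/mol.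

Across 250 counted pairs of 226 reactions in this class, the sizes of the moves have these medians: 9.8 kcal/mol for a barrier, 0.5 kcal/mol for a gap; for eight of ten gaps the move is 0.9 kcal/mol or less; the order that is called in electronic energy, in 136 pairs, stands in free energy in 110, is turned round in none and is too close to call in 26; the count holds this pair too.

Where a further pair of the class comes in, carry the gap over from electronic energy to free energy unchanged and allow 0.9 kcal/mol, which covers eight cases of ten; a barrier by itself moves by 9.8 kcal/mol in the median, at least twice as far as a gap (0.5 kcal/mol); these numbers leave aside how near the harmonic treatment comes to the truth.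

With 2.1 kcal/mol, the move of this pair's gap lies beyond the 0.9 kcal/mol that eight of ten keep; and the order stands: the lower barrier is the acetoxymethyl member's in electronic energy and in free energy.

How often such an estimate holds was counted on some computed cases of the class; for further cases it may hold less often.

On the same geometries the more reliable ωB97M-V/def2-TZVP gives electronic barriers of 30.2 kcal/mol for the 2-pyridyl member and 27.9 kcal/mol for the acetoxymethyl member. In free energy, by the same corrections as above, they become 38.7 kcal/mol for the 2-pyridyl member and 38.5 kcal/mol for the acetoxymethyl member, so there the two barriers are too close to rank.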